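`C#[C:5][C@@H:9](N)[C@H:1](C)[NH:6]N`

Start with the drawing. C9 carries an amino group and an alkynyl group, attached through C5, while its neighbour C1 carries a methyl group and a hydrazino group, attached through N6. The step as drawn is `C#[C:5][C@@H:9](N)[C@H:1](C)[NH:6]N>>C#[C:5][C@H:1](C)[C@@H:9](N)[NH:6]N`. Comparing the two sides, C9-C5 breaks and C1-N6 breaks, while C1-C5 forms and C9-N6 forms. The alkynyl and hydrazino groups trade places between C1 and C9.

From these structures the forecaster reasoned that the two groups would swap in one transition state. It reasoned that N6 would reach across to C9 early by way of its lone pair. The forecaster expected the amino group on C9 to help that move. To the forecaster the alkynyl carbon had no lone pair to offer, and that shift would be the costly part. The forecaster concluded that C9-N6 would be largely built before C1-C5 formed. It expected a path in two stages with no true intermediate. The forecaster reasoned that the cost would come from breaking two bonds while their replacements were only partly formed. It expected the transition state to be central, because the exchange should be nearly thermoneutral.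

Now for the calculation. Throughout, barriers are counted from the minimum at the reactant end of the path; unless something else is named they are given in electronic energy, in the gas phase, at B3LYP-D3(BJ)/def2-SVP. Bond orders are Wiberg bond orders in the IAO basis.

Look at C9, with its bonds to C5 and N6: 24% into the stretch of the path in which the bonds change, the electronic energy at B3LYP-D3(BJ)/def2-SVP in the gas phase stands at 68.8 kcal/mol above the minimum at the reactant end of the path; C1-C5 is 2.95 Å long (bond order 0.01), C9-N6 is 2.08 Å long (0.22), C9-C5 is 2.39 Å long (0.37), C1-N6 is 1.48 Å long (0.92).

In what sequence do the bonds change? C9-C5 reaches half of its change at 17% of the stretch of the path in which the bonds change, and C9-N6 reaches half of its change at 39% of that stretch. The other pair sits at C1. C1-N6 reaches half of its change at 71% of that stretch, and C1-C5 reaches half of its change at 81% of that stretch. For the two new bonds, the blind forecast that C9-N6 would change before C1-C5 along the path holds: along the path C9-N6 changes before C1-C5. The forecast that the path would run in two stages does not hold: the path runs in one stage.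

Where does the transition state lie? The transition state lies at 64% of the stretch of the path in which the bonds change. Compare the two bonds at C1 there: at the transition state, C1-C5 is less advanced than C1-N6. On the place of this saddle point, the blind forecast that the transition state would be central holds: the four forming and breaking bonds have made 55% of their change in bond order at the transition state, on average: by that measure (under 40% early, over 60% late) it is central; where it lies on the way, in per cent of the stretch, is another measure.

How high is the climb? One computed value is a barrier in electronic energy above the minimum at the reactant end of the path at ωB97M-V/def2-TZVP//B3LYP-D3(BJ)/def2-SVP in the gas phase that comes to 80.5 kcal/mol. The path itself has a barrier in electronic energy above the minimum at the reactant end of the path at B3LYP-D3(BJ)/def2-SVP in the gas phase that comes to 83.0 kcal/mol. The blind forecast of 52.0 kcal/mol for the barrier in electronic energy above the minimum at the reactant end of the path at B3LYP-D3(BJ)/def2-SVP in the gas phase lies 31.0 kcal/mol under the calculated value.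

Now look at C1 again, with its bonds to C5 and N6: 75% into the stretch of the path in which the bonds change, the electronic energy at B3LYP-D3(BJ)/def2-SVP in the gas phase stands at 77.8 kcal/mol above the minimum at the reactant end of the path; C1-C5 is 2.36 Å long (bond order 0.37), C9-N6 is 1.52 Å long (0.84), C9-C5 is 2.80 Å long (0.01), C1-N6 is 1.88 Å long (0.40). The point at 75% of that stretch is not the path's end: its energy stands 81.4 kcal/mol above the minimum at the product end of the path. The calculation gives a reaction energy of -3.6 kcal/mol in electronic energy between the minima at the two ends of the path at B3LYP-D3(BJ)/def2-SVP in the gas phase.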